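`[H]/[O+:8]=[C-:3]/[CH2:7]/[C:4](O)=N/C`

On C4 in `[H]/[O+:8]=[C-:3]/[CH2:7]/[C:4](O)=N/C>>C/N=[C:4](\O)[C:3]([OH:8])=[CH2:7]` sit a hydroxyl group and a double bond to a nitrogen that carries a methyl group. In this step, as in every member of its class, a carbon-carbon bond forms, a carbon-carbon bond breaks, a carbon-carbon single bond becomes a double bond and a carbon-oxygen double bond becomes a single bond; the members are steps that start from one molecule, all from a public data set and recomputed here. The class takes in which changing bonds share an atom and leaves out all else in a structure; in size the members go up to 10 non-hydrogen atoms. The reactant `[H]/[O+:8]=[C-:3]/[CH2:7]/[C:4](O)=N/C` is a single open-chain molecule of seven non-hydrogen atoms, with formal charges of opposite sign on two neighbouring atoms. O8 bears a hydrogen and the positive charge, and a double bond joins it to C3. C3 bears the negative charge and has one other neighbour, the methylene carbon C7, which links it to C4. C4-C7 breaks and C4-C3 forms, so C4 and its groups end up on the neighbouring carbon of the chain. C3-O8 drops to a single bond and C3-C7 rises to a double bond. At the saddle point C3, C4 and C7 form a ring of three atoms, and O8 lies outside it. The product `[CH2:7]=[C:3]([OH:8])/[C:4](O)=N/C` carries no formal charges: O8 is now a hydroxyl oxygen on C3, C3 also bears C4, and C7 is a methylene end of the new carbon-carbon double bond. Electronic energies in the gas phase, barriers from the minimum at the reactant end of the path; both levels on geometries from B3LYP-D3(BJ)/def2-SVP. Between M06-2X/def2-TZVP and ωB97M-V/def2-TZVP this step's barrier moves by +1.7 kcal/mol: from 25.0 kcal/mol to 26.7 kcal/mol. The class's own record, 62 steps computed alike: a median move of +1.8 kcal/mol, eight of ten from +1.2 kcal/mol to +3.1 kcal/mol: this step lies inside that span. What carries over to a next step computed alike is the barrier at M06-2X/def2-TZVP plus the class's median, with an allowance of 1.3 kcal/mol, as an estimate of the barrier at ωB97M-V/def2-TZVP: it held in eight of ten or more of these steps. If nothing is added, this step's barrier at M06-2X/def2-TZVP is 1.7 kcal/mol off the one at ωB97M-V/def2-TZVP; adding the median gives 26.8 kcal/mol and leaves 0.1 kcal/mol: within the allowance. This step is one of the 62 steps counted.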